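Read the drawing first, `Fc1c(F)c(F)c([C:6](/[CH:9]=[CH:4]\[CH:2]=[CH2:5])=[CH:8]/[CH:7]=[CH2:11])c(F)c1F>>Fc1c(F)c(F)c([C:6]2=[CH:9]/[CH:4]=[CH:2]\[CH2:5][CH2:11]/[CH:7]=[CH:8]\2)c(F)c1F`, and ask what sits on or next to the reacting atoms. C5 and C11 are the two methylene ends of the chain, and each carries hydrogen alone. Their neighbours, C2 and C7, each carry a single hydrogen. The one substituent is the pentafluorophenyl ring on C6, an inner carbon of the chain, three bonds from C11 and four bonds from C5.

What must change? C5-C11 forms. C5-C2, C4-C9, C6-C8 and C7-C11 each drop to a single bond, and C2-C4, C9-C6 and C8-C7 each rise to a double bond. The product as drawn holds an eight-membered ring with the fluorinated aryl group still on it.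

The step drawn here, read from left to right, is an 8 pi electrocyclic ring closure of an octatetraene. The barrier is counted from the lowest conformer of the tetraene; the reactant end of the computed path is a coiled form of the chain that lies above that conformer, so a height counted from that end is smaller and is not the barrier of the reaction.

Now the open questions. How high is the saddle point? Which kind of energy do you quote it in? How far does the number move with the level or the medium?

You need a convention before any number: the level is ωB97M-V/def2-TZVP//B3LYP-D3(BJ)/def2-SVP in the gas phase, the energies are given in electronic energy and a barrier is counted from the reactant at its lowest located minimum, unless something else is named. For this closure the calculation gives a barrier of 16.8 kcal/mol at ωB97M-V/def2-TZVP//B3LYP-D3(BJ)/def2-SVP in the gas phase, in electronic energy, above the reactant at its lowest located minimum.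

Take the kinds of energy in turn. Zero-point energy comes in with a barrier of 17.4 kcal/mol at ωB97M-V/def2-TZVP//B3LYP-D3(BJ)/def2-SVP in the gas phase, in electronic energy with zero-point energy, above the reactant at its lowest located minimum. Enthalpy is next, and you find a barrier of 16.5 kcal/mol at ωB97M-V/def2-TZVP//B3LYP-D3(BJ)/def2-SVP in the gas phase, in enthalpy, above the reactant at its lowest located minimum. The step to free energy brings a barrier of 19.0 kcal/mol at ωB97M-V/def2-TZVP//B3LYP-D3(BJ)/def2-SVP in the gas phase, in free energy (harmonic, 1 atm), above the reactant at its lowest located minimum.

What about the soft vibrations? The treatment of low modes after Grimme places each vibration's entropy between that of a harmonic oscillator and that of a free rotor, closer to the rotor the softer the vibration, while zero-point energy and enthalpy stay harmonic. With it you have a barrier of 18.6 kcal/mol at ωB97M-V/def2-TZVP//B3LYP-D3(BJ)/def2-SVP in the gas phase, in free energy (low modes after Grimme, 1 atm), above the reactant at its lowest located minimum. The standard state comes last, with a barrier of 19.0 kcal/mol at ωB97M-V/def2-TZVP//B3LYP-D3(BJ)/def2-SVP in the gas phase, in free energy (harmonic, 1 M), above the reactant at its lowest located minimum and a barrier of 18.6 kcal/mol at ωB97M-V/def2-TZVP//B3LYP-D3(BJ)/def2-SVP in the gas phase, in free energy (low modes after Grimme, 1 M), above the reactant at its lowest located minimum.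

What do other levels say about this saddle point? Level after level on the same structures (the saddle point and the minima on both sides, from B3LYP-D3(BJ)/def2-SVP), the barrier in electronic energy above the reactant at its lowest located minimum in the gas phase reads 11.7 kcal/mol at B3LYP-D3(BJ)/def2-SVP, 11.6 kcal/mol at B3LYP-D3(BJ)/6-31G(d), 15.5 kcal/mol at ωB97X-D/6-311+G(d,p), 14.6 kcal/mol at ωB97X-D/def2-SVP and 16.8 kcal/mol at ωB97M-V/def2-TZVP.

Now set each against the level of the geometry. First, going from B3LYP-D3(BJ)/def2-SVP to B3LYP-D3(BJ)/6-31G(d)//B3LYP-D3(BJ)/def2-SVP, in electronic energy in the gas phase, moves the barrier, counted from the reactant at its lowest located minimum, by 0.1 kcal/mol: the two values count as about the same. Next, going from B3LYP-D3(BJ)/def2-SVP to ωB97X-D/def2-SVP//B3LYP-D3(BJ)/def2-SVP, in electronic energy in the gas phase, raises the barrier, counted from the reactant at its lowest located minimum, by 2.9 kcal/mol. Then, going from B3LYP-D3(BJ)/def2-SVP to ωB97X-D/6-311+G(d,p)//B3LYP-D3(BJ)/def2-SVP, in electronic energy in the gas phase, raises the barrier, counted from the reactant at its lowest located minimum, by 3.8 kcal/mol.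

And what does a surrounding continuum do? First, at B3LYP-D3(BJ)/def2-SVP, in electronic energy, a conductor-like polarizable continuum model of toluene in place of the gas phase moves the barrier, counted from the reactant at its lowest located minimum, by 0.1 kcal/mol: the two values count as about the same. Next, at B3LYP-D3(BJ)/def2-SVP, in electronic energy, the SMD (solvation model based on density) continuum model of toluene in place of the gas phase moves the barrier, counted from the reactant at its lowest located minimum, by 0.6 kcal/mol: the two values count as about the same. Then, at B3LYP-D3(BJ)/def2-SVP, in electronic energy, a conductor-like polarizable continuum model of acetonitrile in place of the gas phase moves the barrier, counted from the reactant at its lowest located minimum, by 0.2 kcal/mol: the two values count as about the same. Finally, at B3LYP-D3(BJ)/def2-SVP, in electronic energy, the SMD (solvation model based on density) continuum model of acetonitrile in place of the gas phase moves the barrier, counted from the reactant at its lowest located minimum, by 0.8 kcal/mol: the two values count as about the same.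

Where does the step lead? The ring closure has a reaction energy of -25.3 kcal/mol at ωB97M-V/def2-TZVP//B3LYP-D3(BJ)/def2-SVP in the gas phase, in electronic energy, between the minima at the two ends of the path. The same closure shows a reaction energy of -22.9 kcal/mol at B3LYP-D3(BJ)/def2-SVP in the gas phase, in electronic energy, between the minima at the two ends of the path.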